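The bonds to be made and broken, by atom label, in `C[c:5]1[n:1][n:9](-c2cccnc2)[c:3](=O)[o:6]1>>C[C:5]#[N+:1][N-:9]c1cccnc1.O=[C:3]=[O:6]`: C5-O6 and N9-C3 are the two that break, while C5-N1 and C3-O6 are the two whose drawn order changes.

As drawn, from left to right, this step is a loss of carbon dioxide from a 1,3,4-oxadiazol-2(3H)-one to a nitrile imine.

No new bond joins atoms that were apart, so all the making happens in bonds already there. The reactant is a five-membered ring, read round as C5, N1, N9, C3, O6 and back to C5. In a Kekulé drawing, C5 and N1 share the double bond of the ring. C5 also carries a methyl group and is bonded to O6. C3 carries a carbonyl oxygen outside the ring; that oxygen has no label and stays on C3 throughout. O6 is bonded to both C3 and C5. N9 is bonded to N1 and C3, and it also carries a pyridine ring, attached through the carbon two atoms along from the pyridine nitrogen.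

Cutting C5-O6 and N9-C3 opens the ring at two places and splits it into two fragments. One holds C3, O6 and the carbonyl oxygen, and it leaves as carbon dioxide: C3-O6 rises to a double bond, and C3 now bears two doubly bonded oxygens. The other fragment is an open chain: C5-N1 rises to a triple bond, N1 bears a formal positive charge, and N9 bears a formal negative charge and remains joined to N1 and the pyridine ring.

Both barriers are electronic energies in the gas phase, counted from the reactant at its lowest located minimum, on geometries from B3LYP-D3(BJ)/def2-SVP. The barrier of this step: 53.1 kcal/mol at B3LYP-D3(BJ)/def2-SVP; 58.9 kcal/mol at ωB97M-V/def2-TZVP; the move, +5.8 kcal/mol. The 83 steps of its class computed alike show +5.6 kcal/mol in the median for that change, eight of ten between +5.0 kcal/mol and +6.7 kcal/mol: this step lies inside that span. A next step of this class computed alike: its barrier at B3LYP-D3(BJ)/def2-SVP plus the class's median, give or take 1.1 kcal/mol, is what to expect at ωB97M-V/def2-TZVP: it held in eight of ten or more of these steps. For this step the sum is 58.7 kcal/mol and the barrier at ωB97M-V/def2-TZVP 58.9 kcal/mol: 0.2 kcal/mol apart, within the allowance; taken as it is, the barrier at B3LYP-D3(BJ)/def2-SVP misses that at ωB97M-V/def2-TZVP by 5.8 kcal/mol; this step is itself among the 83 steps counted.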